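In the reaction `COC(=O)N[c:4]1nc[cH:7][n:1][n:5]1.c1cncc([C:6]#[CH:8])c1>>COC(=O)N[c:4]1nc[cH:7][c:6](-c2cccnc2)[cH:8]1.[N:1]#[N:5]`, C4 belongs to a six-membered ring of three nitrogens and three carbons. It bears the nitrogen of a methoxycarbonylamino group and is bonded to N5 and to the ring nitrogen that has no label. C7, in the same ring, carries a hydrogen and is bonded to N1, and N1 is bonded to N5. On the alkyne, C6 bears the pyridine ring and C8 carries a hydrogen. As drawn, C4-C8 and C7-C6 form, and C4-N5 and N1-C7 break. N1 and N5 leave as dinitrogen, and the remaining atoms of the triazine ring close a new six-membered ring with C6 and C8. This new ring holds the amino nitrogen on C4 and the pyridine ring on C6. The step drawn here, read from left to right, is a Diels-Alder reaction of a triazine or pyridazine with an alkyne in which dinitrogen leaves in the same kinetic step. From the saddle point the path followed at this level leads down to the aromatic ring and dinitrogen and passes the bicyclic adduct's geometry without stopping at a minimum.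

How high does the saddle point of this step stand, and how far does that figure differ from one level to the next? What reaction energy goes with each level? The saddle point and the minima on both sides were optimised at B3LYP-D3(BJ)/def2-SVP in the gas phase, and each other level named below is a single point on those geometries. The level is B3LYP-D3(BJ)/def2-SVP in the gas phase, the energies are given in electronic energy and a barrier is counted from the separated molecules, unless something else is named. The saddle point carries a barrier of 22.1 kcal/mol at B3LYP-D3(BJ)/def2-SVP in the gas phase, in electronic energy, above the separated molecules. For the passage from the two reactants to the new ring and dinitrogen, the calculation has a reaction energy of -101.8 kcal/mol at B3LYP-D3(BJ)/def2-SVP in the gas phase, in electronic energy, between the separate, relaxed molecules of the two sides.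

The first level to take up differs from the geometry's own by the dispersion term alone. On those geometries it gives a barrier of 32.4 kcal/mol at B3LYP/def2-SVP//B3LYP-D3(BJ)/def2-SVP in the gas phase, in electronic energy, above the separated molecules. The energy of the whole reaction appears as a reaction energy of -97.6 kcal/mol at B3LYP/def2-SVP//B3LYP-D3(BJ)/def2-SVP in the gas phase, in electronic energy, between the separate, relaxed molecules of the two sides. At B3LYP-D3(BJ)/def2-SVP, in electronic energy, the D3(BJ) dispersion term lowers the barrier, counted from the separated molecules, by 10.3 kcal/mol.

Another functional and another basis set enter next. On the same geometries this level yields a barrier of 22.7 kcal/mol at M06-2X/6-31G(d)//B3LYP-D3(BJ)/def2-SVP in the gas phase, in electronic energy, above the separated molecules. Beside it stands a reaction energy of -104.0 kcal/mol at M06-2X/6-31G(d)//B3LYP-D3(BJ)/def2-SVP in the gas phase, in electronic energy, between the separate, relaxed molecules of the two sides. With B3LYP-D3(BJ)/def2-SVP as the reference, M06-2X/6-31G(d)//B3LYP-D3(BJ)/def2-SVP moves the barrier, counted from the separated molecules, by no more than 0.6 kcal/mol, in electronic energy in the gas phase: the two values count as about the same.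

Two further levels share one functional and differ in basis set. The first of this pair comes next, and the calculation gives a barrier of 18.7 kcal/mol at PBE0-D3(BJ)/def2-SVP//B3LYP-D3(BJ)/def2-SVP in the gas phase, in electronic energy, above the separated molecules. The reaction is then assigned a reaction energy of -103.4 kcal/mol at PBE0-D3(BJ)/def2-SVP//B3LYP-D3(BJ)/def2-SVP in the gas phase, in electronic energy, between the separate, relaxed molecules of the two sides. With B3LYP-D3(BJ)/def2-SVP as the reference, PBE0-D3(BJ)/def2-SVP//B3LYP-D3(BJ)/def2-SVP gives a barrier, counted from the separated molecules, that is 3.4 kcal/mol lower, in electronic energy in the gas phase. Its partner yields a barrier of 21.1 kcal/mol at PBE0-D3(BJ)/def2-TZVP//B3LYP-D3(BJ)/def2-SVP in the gas phase, in electronic energy, above the separated molecules. For the reaction it has a reaction energy of -102.3 kcal/mol at PBE0-D3(BJ)/def2-TZVP//B3LYP-D3(BJ)/def2-SVP in the gas phase, in electronic energy, between the separate, relaxed molecules of the two sides. With B3LYP-D3(BJ)/def2-SVP as the reference, PBE0-D3(BJ)/def2-TZVP//B3LYP-D3(BJ)/def2-SVP moves the barrier, counted from the separated molecules, by no more than 1.0 kcal/mol, in electronic energy in the gas phase: the two values count as about the same.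

One more functional remains, on that same basis set. On those geometries this level comes to a barrier of 28.2 kcal/mol at ωB97X-D/def2-TZVP//B3LYP-D3(BJ)/def2-SVP in the gas phase, in electronic energy, above the separated molecules. The reaction carries a reaction energy of -103.6 kcal/mol at ωB97X-D/def2-TZVP//B3LYP-D3(BJ)/def2-SVP in the gas phase, in electronic energy, between the separate, relaxed molecules of the two sides. With B3LYP-D3(BJ)/def2-SVP as the reference, ωB97X-D/def2-TZVP//B3LYP-D3(BJ)/def2-SVP gives a barrier, counted from the separated molecules, that is 6.1 kcal/mol higher, in electronic energy in the gas phase.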